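Which bonds change when a boronic ester carrying an alkyne meets acetaldehyde, and what does the calculation say of this step within its class? In the ester `CO[B:2](OC)[CH2:1][C:3]#[C:5]C`, B2 bears two methoxy groups and the methylene carbon C1; C1 is joined to C3, C3 is joined to C5 by a triple bond, and C5 bears a methyl group. In acetaldehyde, `C[CH:6]=[O:8]`, the carbonyl carbon C6 bears a methyl group and a hydrogen and is double-bonded to O8. The product side holds one molecule, `CO[B:2](OC)[O:8][C@H:6](C)[C:5](C)=[C:3]=[CH2:1]`, a borate ester of an allenic alcohol. The step drawn here, read from left to right, is a propargylboration of an aldehyde, in which the far end of the triple bond takes the carbonyl carbon over a ring of six. New on the product side are C5-C6 and B2-O8, and C1-B2 is gone: B2 passes from C1 to O8, where it has three oxygens around it. O8-C6 drops to a single bond. C3-C1 is single in the ester and double in the product, and C5-C3 is triple in the ester and double in the product. C3 is the middle carbon of the allene, with the methylene end C1 on one side and C5 on the other. C6, with four different groups, is a stereocentre, drawn in one configuration. Both levels are run on one set of geometries, from B3LYP-D3(BJ)/def2-SVP; all energies are electronic energies in the gas phase; by reaction energy is meant the difference between the separate, relaxed molecules of the two sides. The reaction energy of this step is -44.5 kcal/mol at B3LYP-D3(BJ)/def2-SVP, -39.3 kcal/mol at B3LYP-D3(BJ)/def2-TZVP, a shift of +5.2 kcal/mol. Among the 34 steps counted for this class, the median shift is +5.3 kcal/mol and eight of ten fall between +4.8 kcal/mol and +6.3 kcal/mol; this step is among those counted and lies inside that span. Given a further step of the class, its reaction energy at B3LYP-D3(BJ)/def2-SVP plus 5.3 kcal/mol stands for the one at B3LYP-D3(BJ)/def2-TZVP, give or take 1.0 kcal/mol, as far as that span reaches from the median; that margin is on the change of level alone. For this step the rule yields -44.5 kcal/mol plus 5.3 kcal/mol, that is -39.2 kcal/mol, where B3LYP-D3(BJ)/def2-TZVP gives -39.3 kcal/mol, a gap of 0.1 kcal/mol, inside the margin.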